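`C[C:3]#[N+:5][CH-:6][C:9](C#N)=[C:8](C)[CH3:4]`

Let us put the reactant on the board and read it from one end to the other. C3 carries a methyl group and is drawn with a triple bond to N5. N5 has the formal positive charge, and its neighbour C6, which carries one hydrogen, has the formal negative charge. Next along is C9, which bears a cyano group and a double bond to C8. C8 bears two methyl groups, and one of them is C4, the carbon that holds H4. The chain we care about runs C4, C8, C9, C6, N5, C3.

Here is the step as drawn: `C[C:3]#[N+:5][CH-:6][C:9](C#N)=[C:8](C)[CH3:4]>>C/[CH:3]=[N:5]/[CH:6]=[C:9](/C#N)[C:8](C)=[CH2:4]`. As drawn, from left to right, this step is a [1,6] shift of hydrogen from a methyl group, cis to the dipole on the far carbon of the vinyl group, to the nitrile carbon of a C-vinyl nitrile ylide, giving a 2-azatriene.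

Let us read the right-hand side. The former H4 now sits on C3, so H4-C3 forms and H4-C4 breaks. C3 keeps its methyl group and has a double bond to N5. Along the chain, C4-C8 rises to a double bond, C8-C9 drops to a single bond and C9-C6 rises to a double bond. N5-C6 is drawn as a single bond on both sides. The cyano group on C9 and the second methyl group on C8 stand on the same atoms as on the left, and N5 and C6 carry no formal charges on the right.

Now we walk the path. For the energies, what follows is electronic energy at B3LYP-D3(BJ)/def2-SVP in the gas phase, with each barrier counted from the minimum at the reactant end of the path, wherever nothing else is named. For the bonds, by bond order is meant the Wiberg bond order in the IAO basis. We keep our eyes on H4 and its two carbons, C4 and C3. 2% into the stretch of the path in which the bonds change, the electronic energy at B3LYP-D3(BJ)/def2-SVP in the gas phase stands at 4.2 kcal/mol above the minimum at the reactant end of the path; H4-C3 is 2.09 Å long (bond order 0.05), H4-C4 is 1.12 Å long (0.89).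

Where does the transition state lie? The transition state lies at 59% of the stretch of the path in which the bonds change. We look at H4-C3 and H4-C4 once again at that place. 59% into the stretch of the path in which the bonds change, the electronic energy at B3LYP-D3(BJ)/def2-SVP in the gas phase stands at 10.1 kcal/mol above the minimum at the reactant end of the path; H4-C3 is 1.44 Å long (bond order 0.39), H4-C4 is 1.30 Å long (0.54).

How high is the barrier? The climb comes out as a barrier of 10.1 kcal/mol above the minimum at the reactant end of the path, in electronic energy at B3LYP-D3(BJ)/def2-SVP in the gas phase. Beside it stands a barrier of 13.3 kcal/mol above the minimum at the reactant end of the path, in electronic energy at ωB97M-V/def2-TZVP//B3LYP-D3(BJ)/def2-SVP in the gas phase.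

How far have the bond changes come at the transition state? Judged by how far the bond changes have come at the transition state, 42% on average (under 40% early, over 60% late), the transition state is central; the per cent of the stretch says where it lies on the way, which is another measure. The path has a single stage.

At 59% of the stretch of the path in which the bonds change, the path is not yet at its end: the energy there lies 28.6 kcal/mol above the minimum at the product end of the path. The calculation gives a reaction energy of -18.5 kcal/mol between the minima at the two ends of the path, in electronic energy at B3LYP-D3(BJ)/def2-SVP in the gas phase.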